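I start with the bonds: in `c1ccc(C[N+:7]([CH-:6][CH:5]=[CH2:3])=[CH2:4])cc1>>c1ccc(C[N:7]2[CH:6]=[CH:5][CH2:3][CH2:4]2)cc1`, C4-C3 has to be made and no bond has to be broken. As drawn, from left to right, this step is a 1,5-electrocyclisation of a C-vinyl azomethine ylide.

Now I read the left side atom by atom. N7 carries the benzyl group and a formal positive charge. It is double bonded to C4 and single bonded to C6. C6 carries the formal negative charge. C6 is joined to C5, and C5 is double bonded to C3. So C3 and C4 are the two ends of a chain of five atoms: C4, N7, C6, C5, C3. Joining those ends gives the ring of five atoms drawn on the right. Both formal charges are gone there, and N7 is neutral with three single bonds.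

Now the rest of the bookkeeping. C6-C5 rises to a double bond. N7-C4 drops to a single bond. C5-C3 drops to a single bond.

The saddle point and the minima on both sides were optimised at B3LYP-D3(BJ)/def2-SVP. Every other level here is a single point on those structures. Two questions stay open. How high is the barrier to closing C4-C3 at each level? What does a change of level do to that number?

What follows is electronic energy at B3LYP-D3(BJ)/def2-SVP in the gas phase wherever nothing else is named, with each barrier counted from the reactant at its lowest located minimum.

I take the shifts before the barriers. I keep one starting level and change the target. Going from B3LYP-D3(BJ)/def2-SVP to M06-2X/6-311+G(d,p)//B3LYP-D3(BJ)/def2-SVP, in electronic energy in the gas phase, moves the barrier, counted from the reactant at its lowest located minimum, by 0.5 kcal/mol, which counts as about the same. Then I keep the starting level and change the basis set of the target. Going from B3LYP-D3(BJ)/def2-SVP to M06-2X/6-31G(d)//B3LYP-D3(BJ)/def2-SVP, in electronic energy in the gas phase, lowers the barrier, counted from the reactant at its lowest located minimum, by 1.9 kcal/mol.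

Now the barriers themselves, in the same order, starting from the level of the geometry. The calculation finds a barrier of 11.7 kcal/mol in electronic energy above the reactant at its lowest located minimum at B3LYP-D3(BJ)/def2-SVP in the gas phase. Next comes a barrier of 11.2 kcal/mol in electronic energy above the reactant at its lowest located minimum at M06-2X/6-311+G(d,p)//B3LYP-D3(BJ)/def2-SVP in the gas phase. After it I note a barrier of 9.8 kcal/mol in electronic energy above the reactant at its lowest located minimum at M06-2X/6-31G(d)//B3LYP-D3(BJ)/def2-SVP in the gas phase. One more single point remains, and I give it as a plain barrier. Last comes a barrier of 10.6 kcal/mol in electronic energy above the reactant at its lowest located minimum at B3LYP/6-31G(d)//B3LYP-D3(BJ)/def2-SVP in the gas phase.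

The other end of the path is a separate question. How much energy separates the closed ring with its new C4-C3 bond from the open chain? I begin here with a -37.2 kcal/mol reaction energy in electronic energy between the separate, relaxed molecules of the two sides at B3LYP-D3(BJ)/def2-SVP in the gas phase. Next I write down a -42.1 kcal/mol reaction energy in electronic energy between the separate, relaxed molecules of the two sides at M06-2X/6-311+G(d,p)//B3LYP-D3(BJ)/def2-SVP in the gas phase. Then I have a -46.3 kcal/mol reaction energy in electronic energy between the separate, relaxed molecules of the two sides at M06-2X/6-31G(d)//B3LYP-D3(BJ)/def2-SVP in the gas phase. I close with a -40.1 kcal/mol reaction energy in electronic energy between the separate, relaxed molecules of the two sides at B3LYP/6-31G(d)//B3LYP-D3(BJ)/def2-SVP in the gas phase.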